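`COC(=O)[N-:8][N+:9](C)=[CH2:5].C/[CH:7]=[CH:6]/C=O>>COC(=O)[N:8]1[N:9](C)[CH2:5][C@@H:7](C)[C@@H:6]1C=O`

`COC(=O)[N-:8][N+:9](C)=[CH2:5].C/[CH:7]=[CH:6]/[N+](=O)[O-]>>COC(=O)[N:8]1[N:9](C)[CH2:5][C@@H:7](C)[C@@H:6]1[N+](=O)[O-]`

Taken from left to right as drawn, the one reaction is a 1,3-dipolar cycloaddition of an azomethine imine to an alkene and so is the other.

One group separates the two reactions: in the formyl member the alkene carries a formyl group on C6, and in the nitro member it carries a nitro group there. On the left-hand side of each reaction stand two molecules. One, common to both, is an azomethine imine whose chain runs from the methylene carbon C5 through N9, which bears a methyl group and a formal positive charge, to N8, which bears a formal negative charge and a methoxycarbonyl group. The other is the alkene, in which C7 bears a methyl group and is double-bonded to C6. On the right-hand side of each reaction stands one molecule. It contains a saturated ring of five atoms, three of carbon and two of nitrogen. The new bonds, in both members, are C5-C7 and N8-C6. C5-N9 drops to a single bond, and C7-C6 drops to a single bond; the formal charges on N8 and N9 are gone. No pair of atoms bonded on the left-hand side stands unbonded on the right-hand side. The changed group stands directly on a reacting atom on both sides: on the alkene carbon C6 on the left-hand side, and on the ring carbon C6, bonded to N8 and C7, on the right-hand side.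

Neither the kind of energy nor the medium changes: each number is an electronic reaction energy in the gas phase; which member has the lower, that is the more negative, reaction energy is said only for differences above 1.0 kcal/mol; a reaction energy is, for both members, the difference between the separate, relaxed molecules of the two sides, left-hand side subtracted from right-hand side; at neither level is a structure relaxed again: reactants and products stand as optimised at B3LYP-D3(BJ)/def2-SVP.

The formyl member has a reaction energy of -45.3 kcal/mol at B3LYP-D3(BJ)/def2-SVP, the nitro member one of -52.5 kcal/mol: a difference of 7.2 kcal/mol, and the nitro member lies lower.

At ωB97M-V/def2-TZVP the reaction energy of the formyl member is -47.7 kcal/mol and that of the nitro member -54.2 kcal/mol; the nitro member's reaction energy is the lower of the two, by 6.5 kcal/mol.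

On paper, the nitro member's reaction forwards and the formyl member's backwards add up to an exchange, whose energy is the nitro member's reaction energy less the formyl member's.

The shifts from B3LYP-D3(BJ)/def2-SVP to ωB97M-V/def2-TZVP are -2.4 kcal/mol (the formyl member) and -1.7 kcal/mol (the nitro member); the difference reads -7.2 kcal/mol at B3LYP-D3(BJ)/def2-SVP and -6.5 kcal/mol at ωB97M-V/def2-TZVP and so changes by 0.7 kcal/mol.

In this class, where 113 pairs of 146 reactions are counted, one reaction energy shifts by 1.9 kcal/mol and a pair's difference by 0.5 kcal/mol (median sizes); in eight pairs out of ten the difference changes by 1.0 kcal/mol at most; of 82 pairs with a lower member at B3LYP-D3(BJ)/def2-SVP, that member is still the lower at ωB97M-V/def2-TZVP in 72, the other one in none, and the call is too close in 10; that count includes this pair.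

On a further pair from this class, carry the difference at B3LYP-D3(BJ)/def2-SVP over unchanged; eight times out of ten the difference at ωB97M-V/def2-TZVP lies within 1.0 kcal/mol of that; in 72 of the 82 ranked pairs the lower member stays the same; single reaction energies are shifted at least twice as much, 1.9 kcal/mol against 0.5 kcal/mol in the median; the counts compare one setting with the other and give no verdict on either level.

In this pair the difference changes by 0.7 kcal/mol, within the rule's 1.0 kcal/mol; the nitro member stays the lower member, at B3LYP-D3(BJ)/def2-SVP and at ωB97M-V/def2-TZVP.

How often such an estimate holds was counted on some computed cases of the class; for further cases it may hold less often.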